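The bonds to be made and broken can be read from the labelled reaction `Clc1cccc([S@@:8]([CH2:3][CH:4]=[CH2:7])=[O:5])c1>>Clc1cccc([S:8][O:5][CH2:7][CH:4]=[CH2:3])c1`: C7-O5 is the new bond, and C3-S8 is the bond that is lost. As drawn, from left to right, this step is a [2,3]-sigmatropic rearrangement of an allylic sulfoxide or selenoxide (the Mislow-Evans type). The reactant is an allyl aryl sulfoxide. Its sulfur, S8, is a stereogenic centre with its configuration specified in the drawing, and it carries three groups: the oxygen O5, drawn with a double bond to sulfur; the methylene carbon C3 of the allyl chain; and a benzene ring. That ring bears a chlorine atom meta to the sulfur. The allyl chain runs from C3 through the methine carbon C4 to the terminal methylene carbon C7, and its double bond is drawn between C4 and C7. The three chain carbons bear hydrogen atoms and carry no further substituent. The aryl ring and its chlorine atom take no part in the bond changes as drawn. Three further bonds change their order: C7-C4 drops to a single bond, C4-C3 rises to a double bond, and S8-O5 drops to a single bond. At the saddle point, the reacting atoms S8, C3, C4, C7 and O5 form a ring of five atoms. The product is an allyl sulfenate ester, in which O5 now links S8 to C7. S8 now bears O5 and the aryl ring, with no stereo mark in the drawing, and C3 is now the terminal methylene carbon of the alkene. Electronic energies in the gas phase, barriers from the reactant at its lowest located minimum; both levels on geometries from B3LYP-D3(BJ)/def2-SVP. 22.7 kcal/mol at M06-2X/def2-TZVP, 23.6 kcal/mol at ωB97M-V/def2-TZVP: this step's barrier moves by +0.9 kcal/mol between the two. For that change the class's median is +0.4 kcal/mol over 99 steps computed alike; eight of ten lie between -0.2 kcal/mol and +1.0 kcal/mol; this step lies inside that span. A small median move, +0.4 kcal/mol: what counts on a next step of this class computed alike is the allowance, 0.6 kcal/mol around the barrier at M06-2X/def2-TZVP with the median added: it held in eight of ten or more of these steps. This step's own sum, 23.1 kcal/mol, misses its barrier at ωB97M-V/def2-TZVP by 0.5 kcal/mol: within the allowance; with nothing added the two barriers lie 0.9 kcal/mol apart; this step is one of the 99 steps counted.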